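`CC(=O)c1cccc(-[c:2]2[n:9][s:6][c:7](=O)[o:1]2)c1>>CC(=O)c1cccc([C:2]#[N+:9][S-:6])c1.O=[C:7]=[O:1]`

`C[Si](C)(C)Oc1cccc(-[c:2]2[n:9][s:6][c:7](=O)[o:1]2)c1>>C[Si](C)(C)Oc1cccc([C:2]#[N+:9][S-:6])c1.O=[C:7]=[O:1]`

The two reactions drawn here belong to one class: read from left to right, each is a loss of carbon dioxide from a 1,3,4-oxathiazol-2-one to a nitrile sulfide.

The acetyl member and the trimethylsiloxy member differ at one place: the group on the benzene ring. In the acetyl member, that group is a carbonyl carbon bearing a methyl group, attached to the ring through the carbon. In the trimethylsiloxy member, it is an oxygen bonded to the ring and to a silicon that carries three methyl groups. Each reactant has a second substituent on the benzene ring, a five-membered heterocycle. Its ring atoms run C2, N9, S6, C7, O1, and O1 closes back onto C2. C2 carries the benzene ring, and C7 carries a carbonyl oxygen outside the heterocycle.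

The bond changes are the same in both members. C2-O1 breaks and S6-C7 breaks. C7-O1 rises to a double bond, and C2-N9 is drawn as a triple bond in the product. The changed group stands meta to the heterocycle, with one ring carbon between its own ring carbon and the ring carbon bonded to C2. It sits neither on an atom that changes a bond nor next to one.

One product is the nitrile sulfide, in which the benzene ring keeps its group and stays bonded to C2. C2 is triply bonded to N9, which has a positive formal charge, and S6 on N9 has a negative one. The other product is carbon dioxide, made of C7, O1 and the carbonyl oxygen.

No lower barrier is named where the two lie within 1.0 kcal/mol; the kind of energy and the level stay the same throughout: electronic energy, at B3LYP-D3(BJ)/def2-SVP; the energies in both media rest on the geometries optimised in the gas phase; the zero of both barriers is the reactant at its lowest located minimum.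

The acetyl member comes to a barrier of 34.7 kcal/mol in the gas phase, the trimethylsiloxy member to one of 32.6 kcal/mol; the gap is 2.1 kcal/mol, and the lower barrier is the trimethylsiloxy member's.

In a conductor-like polarizable continuum model of acetonitrile one finds a barrier of 33.3 kcal/mol for the acetyl member and of 31.8 kcal/mol for the trimethylsiloxy member: the two lie 1.5 kcal/mol apart, and the trimethylsiloxy member has the lower barrier.

Between the gas phase and the conductor-like model of acetonitrile the two barriers move by -1.4 kcal/mol (the acetyl member) and -0.8 kcal/mol (the trimethylsiloxy member); the gap, the trimethylsiloxy member's barrier less the acetyl member's, goes from -2.1 kcal/mol to -1.5 kcal/mol: a move of 0.6 kcal/mol.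

With 189 pairs of 157 reactions of this class counted, 1.1 kcal/mol is the median size of a barrier's move and 0.5 kcal/mol that of a gap's; eight of ten gaps move by 1.3 kcal/mol or less; 73 of the pairs have a gap that is called in the gas phase: in the conductor-like model of acetonitrile the order is kept in 51 of these, turned round in none and too close to call in 22; the count takes in this pair too.

Turning to a further pair of the class, the gap in the conductor-like model of acetonitrile is estimated as the gap in the gas phase, plus or minus 1.3 kcal/mol in eight cases of ten; against a gap's 0.5 kcal/mol, a barrier's own median move is 1.1 kcal/mol: twice as much or more; these numbers leave aside how near the continuum model comes to the truth.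

This pair's own move of the gap, 0.6 kcal/mol, lies within the 1.3 kcal/mol that covers eight cases of ten; the trimethylsiloxy member has the lower barrier in the gas phase and in the conductor-like model of acetonitrile alike: the order holds.

How often such an estimate holds was counted on some computed cases of the class; for further cases it may hold less often.

Outside that comparison, on the same geometries, the more reliable ωB97M-V/def2-TZVP gives gas-phase barriers of 42.3 kcal/mol for the acetyl member and 40.0 kcal/mol for the trimethylsiloxy member.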